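`FC(F)(F)c1ccc(/[CH:1]=[CH:4]/[CH2:5][SiH3:2])cc1>>FC(F)(F)c1ccc([C@@H:1]([CH:4]=[CH2:5])[SiH3:2])cc1`

`CO/[CH:1]=[CH:4]/[CH2:5][SiH3:2]>>CO[C@H:1]([CH:4]=[CH2:5])[SiH3:2]`

Taken from left to right as drawn, the one reaction is a 1,3-silyl shift of an allylsilane and so is the other.

The single change between the two structures is the group on C1: a 4-(trifluoromethyl)phenyl ring in the 4-(trifluoromethyl)phenyl member, and a methoxy group, bonded through its oxygen, in the methoxy member. On the left-hand side of each reaction stands an allylsilane in which that group sits on C1 of a trans C4-C1 double bond, and C5, the methylene carbon bonded to C4, carries the silyl group through Si2. On the right-hand side stands the isomer in which C1 is a stereocentre bearing Si2, the changed group, hydrogen and C4, while C4 and C5 form a terminal vinyl group. The right-hand side has the Si2-C1 bond, a new bond that the left-hand side lacks, and Si2-C5 is lost. C4-C1 drops to a single bond, and C5-C4 rises to a double bond. On both sides the changed group sits directly on C1, one of the atoms whose bonds change. Within the aryl group, the trifluoromethyl group is further off, para to C1 on the ring.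

One definition serves both members: right-hand side less left-hand side, taken between the reactant and the product, each at its lowest located minimum; lower means further towards the negative; at 1.0 kcal/mol or less apart, two reaction energies are too close to call; neither the level nor the medium changes: each number is a reaction energy at B3LYP-D3(BJ)/def2-SVP in the gas phase; reactants and products keep the structures optimised at B3LYP-D3(BJ)/def2-SVP, where their harmonic frequencies are computed as well; zero-point correction means adding, for each molecule, the energy that its harmonic vibrations keep at absolute zero.

Taken in electronic energy, the reaction energy is 6.5 kcal/mol in the 4-(trifluoromethyl)phenyl member's case and 8.7 kcal/mol in the methoxy member's: the 4-(trifluoromethyl)phenyl member is lower in reaction energy by 2.2 kcal/mol.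

The 4-(trifluoromethyl)phenyl member's reaction energy in the zero-point-corrected energy amounts to 6.3 kcal/mol, the methoxy member's to 8.2 kcal/mol; the two differ by 1.9 kcal/mol, with the 4-(trifluoromethyl)phenyl member the lower.

The difference, the methoxy member's reaction energy less the 4-(trifluoromethyl)phenyl member's, is what a formal exchange would cost or give: the methoxy member's reaction forwards together with the 4-(trifluoromethyl)phenyl member's backwards.

From electronic energy to the zero-point-corrected energy, -0.2 kcal/mol is the shift of the 4-(trifluoromethyl)phenyl member's reaction energy and -0.5 kcal/mol that of the methoxy member's; the difference was +2.2 kcal/mol and becomes +1.9 kcal/mol: a change of 0.3 kcal/mol.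

The count for this class covers 241 pairs built from 183 reactions: this change of the kind of energy shifts a reaction energy by 0.2 kcal/mol and the difference within a pair by 0.2 kcal/mol, median sizes; in eight pairs out of ten the difference changes by at most 0.3 kcal/mol; 133 pairs can be ranked in electronic energy, and in the zero-point-corrected energy the ranking is unchanged in 120, reversed in none and lost, as too close, in 13; this pair is part of that count.

In the case of one more pair from this class, estimate the difference in the zero-point-corrected energy by the one in electronic energy; eight times out of ten the two lie within 0.3 kcal/mol; in 120 of the 133 ranked pairs the lower member stays the same; in this class one reaction energy alone shifts no more than a difference changes: 0.2 kcal/mol against 0.2 kcal/mol in the median; the accuracy of the harmonic treatment is not what these counts test.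

For this pair the rule is off by 0.3 kcal/mol, a miss within the 0.3 kcal/mol that covers eight pairs in ten; in electronic energy as in the zero-point-corrected energy, the lower reaction energy belongs to the 4-(trifluoromethyl)phenyl member.

How often such an estimate holds was counted on some computed cases of the class; for further cases it may hold less often.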